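Two groups sit beside the reacting atoms in `CC[C:1](=[O:8])[CH-:7][N+:4]#[C:2]C1CCCC1>>CC[c:1]1[o:8][c:2](C2CCCC2)[n:4][cH:7]1`: an ethyl group on the carbonyl carbon C1 and a cyclopentyl group on the nitrile carbon C2. As drawn, from left to right, this step is a ring closure of a C-acyl nitrile ylide to an oxazole. The reactant is an open chain of five heavy atoms, running O8, C1, C7, N4, C2. O8 is doubly bonded to C1, and C1 is singly bonded to C7, which carries one hydrogen and a formal negative charge. C7 is bonded to N4, which carries a formal positive charge, and N4 is triply bonded to C2. O8 and C2 are the two ends of that chain, and the one bond drawn as new joins them: C2-O8 forms. In the same step, C1-O8 drops to a single bond and C7-C1 rises to a double bond, while C2-N4, triple in the reactant, is a double bond in the Kekulé form of the product. The product is a neutral five-membered ring with both formal charges gone: C2 now bears the cyclopentyl group, O8 and N4, C1 bears the ethyl group, O8 and C7, and C7 bears one hydrogen. B3LYP-D3(BJ)/def2-SVP for energies, geometries and harmonic frequencies alike, an ideal gas at 298.15 K and 1 atm; in this class one molecule passes through the saddle point, and barriers count from the reactant at its lowest located minimum. A free energy of activation holds more than the electronic barrier: the changes in zero-point energy and thermal enthalpy, and the entropy change times minus the temperature. A correction of +1.2 kcal/mol leads from this step's barrier of 2.2 kcal/mol in electronic energy to 3.4 kcal/mol in free energy. By itself the entropy term is +1.8 kcal/mol: on one molecule's way to the saddle point, translation and nearly all rotation stay as they were. Among 54 steps of this class the correction runs from 0.0 kcal/mol to +1.6 kcal/mol in four cases of five, with +0.9 kcal/mol as its median; the step told here lies inside that range. To estimate a further step of this class, add 0.9 kcal/mol to its electronic barrier and expect to be within 0.9 kcal/mol, as for at least four in five counted steps. On this step the rule predicts 3.1 kcal/mol, the calculation finds 3.4 kcal/mol, 0.3 kcal/mol away, inside the margin.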